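`Cl/[CH:6]=[CH:5]/[CH:8]=[CH2:4].C[C:7]1=[CH:1]CCC1=O`

Start with the drawings. The diene `[CH2:4]=[CH:8]/[CH:5]=[CH:6]/Cl` carries a chlorine on C6, at one end of its four-carbon chain, and the other end, C4, is a plain methylene end. Its partner is a five-membered ring ketone with the double bond C1-C7, and C7 is joined directly to the carbonyl carbon. In the methyl member that partner is `C[C:7]1=[CH:1]CCC1=O`, and in the bromo member it is `O=C1CCC=C1Br`. Nothing else differs between the two reactions.

Two bonds form, C4-C1 and C6-C7, and a new six-membered ring closes on the five-membered one. C8-C5 rises to a double bond, while C4-C8, C5-C6 and C1-C7 each drop to a single bond. The changed group therefore sits directly on a reacting atom: C7 is one end of the new C6-C7 bond, and C1, its neighbour, is one end of the other. The products are `C[C@]12C(=O)CC[C@H]1CC=C[C@H]2Cl` and `O=C1CC[C@@H]2CC=C[C@H](Cl)[C@]12Br`, with the chlorine and the changed group on neighbouring carbons.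

A chemist swapping one group for the other wants to know a few things. What does the swap do to the barrier? Does the new bond at C7 have another length at the transition state? How do the two new bonds share the work?

Barriers are counted from the separated molecules; unless something else is named they are given in electronic energy, in the gas phase, at ωB97M-V/def2-TZVP//B3LYP-D3(BJ)/def2-SVP. Across the swap at C7, from the methyl member to the bromo member the barrier in electronic energy above the separated molecules at ωB97M-V/def2-TZVP//B3LYP-D3(BJ)/def2-SVP in the gas phase goes down by 2.0 kcal/mol, from 21.1 kcal/mol to 19.1 kcal/mol.

Start at the changed carbon. In the optimised structures, C6-C7 at the transition state of the bromo member, 2.68 Å, is longer than that bond at the transition state of the methyl member, 2.55 Å. Now the other new bond, on the neighbouring carbon C1. C4-C1 at the transition state of the methyl member, 2.03 Å, is longer than that bond at the transition state of the bromo member, 1.98 Å.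

How far has each new bond come? The bond orders are of Wiberg's kind, in the IAO basis, at B3LYP-D3(BJ)/def2-SVP. C4-C1 is further along than C6-C7 at the transition state of the methyl member, and at the transition state of the bromo member, C4-C1 is further along than C6-C7. Taking both new bonds at once, the mean share of their change in bond order that the two forming bonds have made at the transition state of the methyl member, 36%, and that at the transition state of the bromo member, 34%, are about the same.

How evenly do they change? The synchronicity at the transition state of the methyl member, 0.63, is larger than that at the transition state of the bromo member, 0.52. As for the place on the path, the transition state is early in both members.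

Where does each reaction end? On the computed energies, the reaction energy in electronic energy between the separate, relaxed molecules of the two sides at ωB97M-V/def2-TZVP//B3LYP-D3(BJ)/def2-SVP in the gas phase for the methyl member, -38.5 kcal/mol, is higher than that for the bromo member, -41.1 kcal/mol.

Which way does the barrier go with the C6-C7 distance at the transition state?

In this pair the lower barrier in electronic energy above the separated molecules at ωB97M-V/def2-TZVP//B3LYP-D3(BJ)/def2-SVP in the gas phase goes with the longer C6-C7 distance at the transition state.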